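Begin with the ring of five reacting atoms at the transition state of this step, `C1CC1[N+:8](=[CH2:9])[O-:2].C[C:7]([N+](=O)[O-])=[CH2:1]>>C[C@@:7]1([N+](=O)[O-])[CH2:9][N:8](C2CC2)[O:2][CH2:1]1`: O2, N8 and C9 come from the nitrone, C7 and C1 from the nitroalkene. What does each partner bring to that ring? In the nitrone, C9 is a methylene carbon double-bonded to N8. N8 also carries O2 and a cyclopropyl group, and as drawn N8 bears a formal plus charge and O2 a formal minus charge. In the nitroalkene, C1 is a terminal methylene carbon double-bonded to C7, and C7 carries a methyl group and a nitro group.

Now, where do the ends meet? Each partner offers two ends: C9 and O2 on the nitrone, C7 and C1 on the nitroalkene. As drawn, C9 joins C7 and O2 joins C1, so two bonds form, C9-C7 and O2-C1. What happens to the double bonds? C9-N8 drops to a single bond, and C7-C1 drops to a single bond. N8-O2 is drawn as a single bond on both sides of the arrow.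

Read the product next. You have a saturated five-membered ring that runs O2, N8, C9, C7, C1 and back to O2. N8 and O2 carry no formal charge in it. Count the neighbours of C7: three in the nitroalkene, four in the product, and those four are all different, the methyl group, the nitro group, C9 and C1. C7 is therefore a stereocentre, drawn in one configuration. Does any hydrogen move? No: C9 and C1 are methylene carbons on both sides of the arrow. The cyclopropyl group and the nitro group come through as drawn, and the saddle point on this path is exo.

How high is that saddle point? Each number in a solvent rests on single points at the gas-phase geometries, in electronic energy at B3LYP-D3(BJ)/def2-SVP, and is set against the gas phase; the barrier is counted from the complex of the two partners; up to 0.5 kcal/mol counts as about the same. The calculation finds a barrier of 12.4 kcal/mol in the gas phase. With the conductor-like model, acetonitrile lowers the barrier by 0.6 kcal/mol; toluene lowers it by 0.3 kcal/mol: the second counts as about the same as in the gas phase. With SMD, acetonitrile lowers the barrier by 0.8 kcal/mol; toluene lowers it by 0.1 kcal/mol: the second counts as about the same as in the gas phase. The conductor-like model and SMD lie within 0.5 kcal/mol of each other in the barrier, for each solvent. Charges are IAO charges. The labelled atoms are C9, N8 and O2 of the nitrone and C7 and C1 of the nitroalkene; at them C9-C7 and O2-C1 form, while C9-N8 and C7-C1 each drop to a single bond. At the transition state the labelled atoms bear 0.41 e less charge, signs aside, than at the reactant end of the path. In every 100 steps computed alike whose labelled atoms bear over 0.10 e less charge, signs aside, at the transition state, acetonitrile in the conductor-like model lowers the barrier in 31, raises it in 33 and leaves it about the same in 36: this step belongs to the 31 with the lower barrier; in SMD acetonitrile lowers this step's barrier.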